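`CO[B:9](OC)[CH2:6]/[CH:2]=[CH:5]/Cl.FC(F)[CH:8]=[O:3]`

C5-C8 and B9-O3 have to be made and C6-B9 has to be broken, in the reaction as drawn: `CO[B:9](OC)[CH2:6]/[CH:2]=[CH:5]/Cl.FC(F)[CH:8]=[O:3]>>CO[B:9](OC)[O:3][C@H:8](C(F)F)[C@@H:5](Cl)[CH:2]=[CH2:6]`. As drawn, from left to right, this step is an allylboration of an aldehyde. What are the two molecules? The boron partner is `CO[B:9]([CH2:6]/[CH:2]=[CH:5]/Cl)OC`: B9 carries two methoxy groups and the methylene carbon C6, C6 is bonded to C2, and C2 is joined by a double bond to C5, which bears a chlorine atom and a hydrogen. The aldehyde is `[O:3]=[CH:8]C(F)F`: C8 is double-bonded to O3 and bears a difluoromethyl group and a hydrogen. What else changes, beyond those three bonds? C5-C2 drops to a single bond, C2-C6 rises to a double bond, and O3-C8 drops to a single bond. At the saddle point the reacting atoms form a ring of six atoms, in a boat shape. And what is new in the product, `[CH2:6]=[CH:2][C@H:5](Cl)[C@H:8]([O:3][B:9](OC)OC)C(F)F`? C5 is now a saturated carbon bearing the chlorine atom, C6 is a methylene end of the new double bond, and B9 bears three oxygen atoms. In this class two molecules meet at the saddle point; its barriers here are measured from the separated molecules, at B3LYP-D3(BJ)/def2-SVP, gas phase, on that level's own geometries and harmonic frequencies. Zero-point energy is what a molecule's vibrations keep at absolute zero; a barrier takes in its change from starting point to saddle point. This step has an electronic barrier of 4.9 kcal/mol; with zero-point energy it stands at 6.1 kcal/mol: a correction of +1.2 kcal/mol. The class is counted over 56 steps: their median correction is +1.9 kcal/mol, and four in five of them fall between +1.4 kcal/mol and +2.4 kcal/mol; the step told here lies under that range. The rule to carry over: electronic barrier plus 1.9 kcal/mol gives the barrier with zero-point energy, within 0.5 kcal/mol for at least four in five counted steps. Applied here the rule yields 6.8 kcal/mol, the calculation 6.1 kcal/mol; that leaves 0.7 kcal/mol, which is outside the margin. On the same geometries the more reliable ωB97M-V/def2-TZVP gives this step an electronic barrier of 12.9 kcal/mol.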